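`COC(=O)[C:9]1=[C:8](OC(C)=O)[O:7][C:6](=[O:5])[C:4]1=[O:3]`

Start with what hangs on the ring. The ring as drawn has five atoms, one of them oxygen. C9 carries a methyl ester group and C8 carries an acetoxy group, and these two carbons share the ring's double bond. C8 is also bonded to the ring oxygen O7. O7 leads on to C6, a carbonyl carbon with O5 on it. Next to C6 sits C4, a second carbonyl carbon with O3 on it, and C4 closes the ring back to C9. So the ring holds two carbonyl carbons side by side, with the ester-bearing carbon on one side and the ring oxygen on the other.

The step in full is `COC(=O)[C:9]1=[C:8](OC(C)=O)[O:7][C:6](=[O:5])[C:4]1=[O:3]>>COC(=O)[C:9]([C:8](OC(C)=O)=[O:7])=[C:4]=[O:3].[C-:6]#[O+:5]`.

The step drawn here, read from left to right, is a loss of carbon monoxide from a furan-2,3-dione to an alpha-oxoketene.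

Read the two sides against each other. Two bonds break, O7-C6 and C6-C4, and C6 leaves with O5 as carbon monoxide. O7-C8 rises to a double bond, C9-C8 drops to a single bond, C4-C9 rises to a double bond, and C6-O5 rises to a triple bond. On the right-hand side the ester group is still on C9 and the acetoxy group is still on C8. C4 with O3 is now the ketene end of the chain.

Which of the two bonds to C6 goes first? The forecaster reasoned that a bond between two carbonyl carbons would be long and weak. It expected stretching of C6-C4 to turn C4 into a ketene carbon stabilized by conjugation with C9 and the ester group. The forecaster argued that O7-C6 would be an ester linkage strengthened by lone-pair donation from O7 into the carbonyl at C6. It thought the acetoxy group on C8 would add to that by feeding electron density into the ring. The forecaster concluded that C6-C4 should lengthen first and that O7-C6 should give way only afterward. It judged that so uneven a path would run in two stages. The forecaster reasoned that the transition state should be central, with scission of the weak bond as the main motion there and O7-C6 still largely intact. The forecaster expected the ester group on C9 to help the climb by spreading out the developing ketene, and it expected the acetoxy group on C8 to slow things slightly. It guessed a value for the barrier on that reckoning.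

Now the calculation, walking the path from the reactant end. What follows is electronic energy at B3LYP-D3(BJ)/def2-SVP in the gas phase wherever nothing else is named, with each barrier counted from the minimum at the reactant end of the path. The bond orders are of Wiberg's kind, in the IAO basis.

Where does the transition state lie? The transition state comes at 46% of the stretch of the path in which the bonds change. The two bonds to C6 are the ones to watch, and at 46% of the stretch of the path in which the bonds change the electronic energy at B3LYP-D3(BJ)/def2-SVP in the gas phase is 21.4 kcal/mol above the minimum at the reactant end of the path, with O7-C6 at 2.10 Å (bond order 0.21), C6-C4 at 2.03 Å (0.40).

How high is the climb? It comes out as a 21.4 kcal/mol barrier in electronic energy above the minimum at the reactant end of the path at B3LYP-D3(BJ)/def2-SVP in the gas phase. Beside it stands a 20.6 kcal/mol barrier in electronic energy above the minimum at the reactant end of the path at ωB97M-V/def2-TZVP//B3LYP-D3(BJ)/def2-SVP in the gas phase. The blind forecast of 27.0 kcal/mol for the barrier in electronic energy above the minimum at the reactant end of the path at B3LYP-D3(BJ)/def2-SVP in the gas phase came out 5.6 kcal/mol too high. On the place of the saddle point along the path, the blind forecast that the transition state would be central does not hold: judged by how far the bond changes have come, the transition state is late.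

Do the two bonds change together or one after the other? O7-C6 is half changed at 22% of the stretch of the path in which the bonds change. C6-C4 is half changed at 43% of that stretch. O7-C6 is further along than C6-C4 at the transition state. As for the sequence, the blind forecast that C6-C4 would change before O7-C6 along the path does not hold: along the path O7-C6 changes before C6-C4. The forecast that the path would run in two stages does not hold: the path has a single stage.

The next place to look is the far edge of the stretch in which the bonds change. What is left of the two bonds to C6 there? At 100% of the stretch of the path in which the bonds change the electronic energy at B3LYP-D3(BJ)/def2-SVP in the gas phase is 14.6 kcal/mol above the minimum at the reactant end of the path, with O7-C6 at 2.53 Å (bond order 0.05), C6-C4 at 2.70 Å (0.04).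

The point at 100% of that stretch is not the path's end: its energy stands 7.4 kcal/mol above the minimum at the product end of the path. The calculation gives a reaction energy of 7.2 kcal/mol in electronic energy between the minima at the two ends of the path at B3LYP-D3(BJ)/def2-SVP in the gas phase.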